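What happens to the bonds of this sulfur-containing ring when it comes apart, and what stands on each side of the step?

Start with the groups at the reacting atoms in the step as drawn: `N#Cc1cccc([C:8]2=[CH:4][CH2:6][O:9][S@:2](=O)[CH2:5]2)c1>>N#Cc1cccc([C:8]([CH:4]=[CH2:6])=[CH2:5])c1.O=[S:2]=[O:9]`. The step drawn here, read from left to right, is a retro-hetero-Diels-Alder loss of sulfur dioxide from a sultine to a diene.

The left side is one molecule, the sultine `N#Cc1cccc([C:8]2=[CH:4][CH2:6][O:9][S@:2](=O)[CH2:5]2)c1`, a six-membered ring of four carbons, one oxygen and one sulfur. C8 carries the aryl group, a benzene ring with a cyano group meta to the point of attachment, and a double bond joins C8 to C4, which carries one hydrogen. C5 and C6 are methylene carbons, one on each side of that double bond. O9 is the ring oxygen between C6 and S2. S2 carries a further oxygen outside the ring, doubly bonded, and is drawn as a stereocentre.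

The right side holds two molecules, the diene `[CH2:6]=[CH:4][C:8](=[CH2:5])c1cccc(C#N)c1` and sulfur dioxide `O=[S:2]=[O:9]`. Two ring bonds break: C5-S2 and C6-O9. No pair of atoms that was apart on the left is joined on the right. What is new on the product side is an added bond between atoms already linked: C5-C8 rises to a double bond, C4-C6 rises to a double bond, and O9-S2 rises to a double bond. C8-C4 drops to a single bond. In the diene, C5 and C6 are the two methylene ends of the chain C5, C8, C4, C6, and the aryl group stands on the inner carbon C8.

The energies are electronic, in the gas phase; a reaction energy is the difference between the separate, relaxed molecules of the two sides; only the level of the energy changes: the geometries are those of B3LYP-D3(BJ)/def2-SVP. The reaction energy of this step is 16.0 kcal/mol at B3LYP-D3(BJ)/def2-SVP, 5.7 kcal/mol at B3LYP-D3(BJ)/def2-TZVP; the shift is -10.3 kcal/mol. Within the class, over 326 counted steps, the same change of level shifts the reaction energy by -10.8 kcal/mol in the median, by -11.6 kcal/mol to -10.1 kcal/mol in eight of ten; this step is among those counted and lies inside that span. For a further step in this class, the estimate of the reaction energy at B3LYP-D3(BJ)/def2-TZVP is the value at B3LYP-D3(BJ)/def2-SVP less 10.8 kcal/mol; the margin is 0.8 kcal/mol (how far the span above reaches from its median); that margin is on the change of level alone. For this step the rule yields 16.0 kcal/mol less 10.8 kcal/mol, that is 5.2 kcal/mol; the calculation at B3LYP-D3(BJ)/def2-TZVP has 5.7 kcal/mol; 0.5 kcal/mol apart, inside the margin.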